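Let us look at the two molecules on the board. In `O=[C:8]=[CH:5]Cl`, C5 carries a chlorine and a hydrogen, and its neighbour C8 is the carbonyl carbon. In `C[C:3](F)=[C:1]=O`, C3 carries a methyl group and a fluorine, and its neighbour C1 is the carbonyl carbon. The new bonds join each carbonyl carbon to the substituted carbon of the other molecule: C5-C1 forms and C8-C3 forms. C5-C8 drops to a single bond, and C3-C1 drops to a single bond. The four carbons make up a four-membered ring in `C[C@:3]1(F)[C:1](=O)[C@H:5](Cl)[C:8]1=O`, where C8 and C1 stand opposite each other.

The step drawn here, read from left to right, is a [2+2] cycloaddition of two ketenes to a cyclobutane-1,3-dione.

The saddle point and the minima on both sides were optimised at B3LYP-D3(BJ)/def2-SVP, and every other level we take up today is a single point on those structures. Three questions stand on the board. How high is the barrier at the level of the optimisation? How far does the dispersion term shift it? And what does each of the other levels give for this same saddle point?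

Barriers are counted from the separated molecules; unless something else is named they are given in electronic energy, in the gas phase, at B3LYP-D3(BJ)/def2-SVP. For this pair of ketenes the calculation finds a barrier in electronic energy above the separated molecules at B3LYP-D3(BJ)/def2-SVP in the gas phase that comes to 3.2 kcal/mol. Across the whole step we have a reaction energy of -39.5 kcal/mol in electronic energy between the separate, relaxed molecules of the two sides at B3LYP-D3(BJ)/def2-SVP in the gas phase.

Now the dispersion term. At B3LYP-D3(BJ)/def2-SVP, in electronic energy, the D3(BJ) dispersion term lowers the barrier, counted from the separated molecules, by 5.0 kcal/mol. With the term removed, the same structures carry a barrier in electronic energy above the separated molecules at B3LYP/def2-SVP//B3LYP-D3(BJ)/def2-SVP in the gas phase that comes to 8.3 kcal/mol. Between the two sides of the reaction there stands a reaction energy of -33.7 kcal/mol in electronic energy between the separate, relaxed molecules of the two sides at B3LYP/def2-SVP//B3LYP-D3(BJ)/def2-SVP in the gas phase.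

We turn next to the remaining level on our board, still on the same structures. In electronic energy in the gas phase, the change from B3LYP-D3(BJ)/def2-SVP to PBE0-D3(BJ)/def2-SVP//B3LYP-D3(BJ)/def2-SVP lowers the barrier, counted from the separated molecules, by 2.2 kcal/mol. The two sides of the reaction are now separated by a reaction energy of -46.8 kcal/mol in electronic energy between the separate, relaxed molecules of the two sides at PBE0-D3(BJ)/def2-SVP//B3LYP-D3(BJ)/def2-SVP in the gas phase. The saddle point itself carries a barrier in electronic energy above the separated molecules at PBE0-D3(BJ)/def2-SVP//B3LYP-D3(BJ)/def2-SVP in the gas phase that comes to 1.0 kcal/mol. Taking the complex as the start, we arrive at a barrier in electronic energy above the complex of the two partners at PBE0-D3(BJ)/def2-SVP//B3LYP-D3(BJ)/def2-SVP in the gas phase that comes to 5.5 kcal/mol. Keep basis-set superposition in mind: with a double-zeta basis, partners that sit close use each other's basis functions, so the complex and the saddle point both come out a few kcal/mol too low relative to the separated molecules.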